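The groups on the reacting atoms can be read straight off the drawing, `CC(=O)/[CH:1]=[N+:2](/C)[O-:6].COC[N:5]=[CH2:7]>>COC[N:5]1[O:6][N:2](C)[C@H:1](C(C)=O)[CH2:7]1`. As drawn, from left to right, this step is a 1,3-dipolar cycloaddition of a nitrone to an imine. This way round is one of two ways in which these two partners could add; calculation alone does not settle which way such partners take in an experiment. The nitrone is `CC(=O)/[CH:1]=[N+:2](/C)[O-:6]`: C1 carries an acetyl group and one hydrogen, and it is double-bonded to N2. N2 also carries a methyl group and O6, and the drawing puts a positive charge on N2 and a negative charge on O6. The imine is `COC[N:5]=[CH2:7]`: N5 carries a methoxymethyl group and is double-bonded to C7, a methylene end with two hydrogens. The product side holds one molecule, `COC[N:5]1[O:6][N:2](C)[C@H:1](C(C)=O)[CH2:7]1`, a saturated five-membered ring of N5, O6, N2, C1 and C7. Two bonds are new: C1-C7 forms between the nitrone's carbon and the imine's carbon, and O6-N5 forms between the nitrone's oxygen and the imine's nitrogen. No link between two atoms is lost. C1-N2 drops to a single bond, and C7-N5 drops to a single bond. The drawn charges on N2 and O6 are gone in the product, and C1 is drawn there as a stereocentre. The geometries come from B3LYP-D3(BJ)/def2-SVP and stay the same at both levels; a reaction energy is the difference between the separate, relaxed molecules of the two sides; the comparison is of electronic energies in the gas phase. This step's reaction energy is 9.9 kcal/mol at B3LYP/def2-SVP and 1.7 kcal/mol at B3LYP-D3(BJ)/def2-SVP, a shift of -8.2 kcal/mol. Within the class, over 73 counted steps, the same change of level shifts the reaction energy by -7.5 kcal/mol in the median, by -8.5 kcal/mol to -6.2 kcal/mol in eight of ten; this step is not among those counted; it lies inside that span. As to a further step of the class, take 7.5 kcal/mol off its reaction energy at B3LYP/def2-SVP to estimate the one at B3LYP-D3(BJ)/def2-SVP, with a margin of 1.3 kcal/mol, as far as that span reaches from the median; it is the shift's spread that the margin measures: how near either level comes to the true value is another matter. Applied to this step, the rule turns 9.9 kcal/mol into 2.4 kcal/mol (less 7.5 kcal/mol); at B3LYP-D3(BJ)/def2-SVP the calculation gives 1.7 kcal/mol; the difference, 0.7 kcal/mol, is inside the margin. On the same geometries ωB97M-V/def2-TZVP gives this step a reaction energy of -2.7 kcal/mol. Whether the step is uphill or downhill therefore depends on the level.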